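Four bonds change in `O=C(C(F)(F)F)[C@@H:5]1[CH2:8][C:3](=O)[O:2]1>>O=[C:3]=[O:2].O=C(C(F)(F)F)[CH:5]=[CH2:8]`: C8-C3 breaks, C5-O2 breaks, C8-C5 rises to a double bond and O2-C3 rises to a double bond. No new bond appears between atoms that were apart in the reactant. The reactant `O=[C:3]1[CH2:8][C@@H:5](C(=O)C(F)(F)F)[O:2]1` is a four-membered lactone, and its ring runs from O2 to C3, on to C8, on to C5 and back to O2. C3 is the lactone carbonyl carbon, C8 is a methylene carbon, and C5 bears one hydrogen and the trifluoroacetyl group. All four bonds of the ring are therefore the four bonds that change. C8-C3 and C5-O2 lie opposite each other in the ring, so breaking them parts the ring into two pairs of atoms, C3 with O2 and C5 with C8. The pair C3 and O2 leaves, with the carbonyl oxygen that C3 already carries, as `O=C=O`, which is carbon dioxide. The pair C5 and C8 stays on the trifluoroacetyl group as `[CH2:8]=[CH:5]C(=O)C(F)(F)F`, a ketone with a vinyl group on its carbonyl carbon, where C8 is the methylene end. C8 keeps its two hydrogens and C5 keeps its one. The ketone carbonyl and the trifluoromethyl group are drawn alike on both sides of the arrow, and none of their bonds is among the four. C5 is the one stereocentre of the reactant as drawn, and the ketone product has none. One molecule enters this step and two leave it. What the drawing leaves open is the height of the barrier.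

Energies are electronic, at B3LYP-D3(BJ)/def2-SVP; the barrier is counted from the minimum at the reactant end of the path; each number in a solvent rests on single points at the gas-phase geometries and is set against the gas phase; 0.5 kcal/mol or less counts as about the same. For the loss of carbon dioxide from the lactone, the calculation gives a barrier of 38.5 kcal/mol in the gas phase. The conductor-like model lowers the barrier by 0.3 kcal/mol in acetonitrile and lowers it by 0.1 kcal/mol in toluene: both count as about the same as in the gas phase. SMD lowers the barrier by 0.4 kcal/mol in acetonitrile and lowers it by 0.1 kcal/mol in toluene: both count as about the same as in the gas phase. The conductor-like model and SMD lie within 0.5 kcal/mol of each other in the barrier, for each solvent. By charge is meant the IAO charge. The labelled atoms are the four ring atoms of the lactone, O2, C3, C5 and C8, and at them C8-C3 breaks, C5-O2 breaks, C8-C5 rises to a double bond and O2-C3 rises to a double bond. The labelled atoms bear 0.22 e more charge, whatever its sign, at the transition state than at the reactant end of the path. Of every 100 steps computed alike whose labelled atoms bear over 0.10 e more charge, signs aside, at the transition state, acetonitrile in the conductor-like model lowers the barrier in 71, leaves it about the same in 20 and raises it in 9: this step is one of the 20 with about the same barrier; in SMD acetonitrile leaves this step's barrier about the same.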